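The bonds to break in `C[C@@:2]12[N:4]=[N:3][C@@H:6]([N:1]=[N:5]1)[C:7](C)=[C:9]2C(F)(F)F>>C[c:2]1[n:4][n:3][cH:6][c:7](C)[c:9]1C(F)(F)F.[N:1]#[N:5]` are C2-N5 and N1-C6. As drawn, from left to right, this step is a retro-Diels-Alder loss of dinitrogen from the bicyclic adduct of an azine and an alkyne. On the left stands one bicyclic molecule: C2 and C6 are its bridgeheads, joined by three two-atom bridges, one through N4 and N3, one through N5 and N1, and one through C9 and C7. Each bridge holds a double bond as drawn. C2 carries a methyl group and C6 a hydrogen. C9, bonded to C2, carries the trifluoromethyl group, and C7, bonded to C6, carries a methyl group. On the right stand two molecules. One is dinitrogen, made of N1 and N5, and N5-N1, a double bond in the adduct, is a triple bond on this side. The other is a six-membered ring of C2, N4, N3, C6, C7 and C9, with its two nitrogens as neighbours. No bond on the product side joins a new pair of atoms. C2-N4, C2-C9, C6-N3 and C6-C7 are single bonds in the adduct and gain double-bond character in this ring. N3-N4, drawn double in the adduct, is the ring bond between the two nitrogens here. Reaction energies are differences between the separate, relaxed molecules of the two sides; all energies are electronic energies in the gas phase; only the level of the energy changes: the geometries are those of B3LYP-D3(BJ)/def2-SVP. From B3LYP/def2-SVP to B3LYP-D3(BJ)/def2-SVP this step's reaction energy goes from -61.8 kcal/mol to -56.7 kcal/mol: a shift of +5.1 kcal/mol. In this class, with 44 steps counted, shifts run from +5.0 kcal/mol to +5.3 kcal/mol in eight cases of ten, with a median of +5.1 kcal/mol; among those counted, this step lies inside that span. As to a further step of the class, add 5.1 kcal/mol to the value at B3LYP/def2-SVP, and the result estimates its reaction energy at B3LYP-D3(BJ)/def2-SVP, usually to within 0.2 kcal/mol, that span's farthest reach from its median; the margin tells how well the one level can stand in for the other in this class, not how accurate either is. Worked on this step, -61.8 kcal/mol plus 5.1 kcal/mol makes -56.7 kcal/mol: the value at B3LYP-D3(BJ)/def2-SVP, to the tenth.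

How often such an estimate holds was counted on some computed cases of the class; for further cases it may hold less often.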